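Question: for the addition of `CC(=O)[CH:1]=[N+:7]=[N-:6]` to `[CH2:3]=[C:8](C)C=O`, how high is the barrier, how long are the two new bonds at the saddle point, and where on the path does that saddle point lie?

The forecaster could see the drawn structures, the list of bonds that change, the level of theory and the medium; it could see no energy, no length and no bond order. The structures themselves say this. Partner A is `CC(=O)[CH:1]=[N+:7]=[N-:6]`, which bears C1, N6 and N7, and partner B is `[CH2:3]=[C:8](C)C=O`, which bears C3 and C8. In the labelled form the reaction is `CC(=O)[CH:1]=[N+:7]=[N-:6].C[C:8](C=O)=[CH2:3]>>CC(=O)[C@H:1]1[N:7]=[N:6][C@@:8](C)(C=O)[CH2:3]1`. C1 carries an acetyl group and a hydrogen and is joined to N7, which is joined to the end nitrogen N6. C3 is the methylene end of the alkene, and C8 carries a methyl group and an aldehyde group. The bond C1-C3 forms and the bond N6-C8 forms, so a five-membered ring with a nitrogen-nitrogen double bond closes in the product.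

The forecaster reasoned that C1 would act as the nucleophilic end of the diazo unit and that C3 would be the electrophilic end of the enal. It reasoned that the filled frontier orbital of the diazo compound should feed the empty one of the enal. On those grounds it expected the carbon-carbon contact to be the tighter of the two at the saddle point. The forecaster thought that C8 would accept the nitrogen reluctantly, since it expected the empty orbital to have a small share there and the two substituents to stand in the way. The nitrogen-carbon contact should therefore stay clearly longer. For the energy, the forecaster argued that the acetyl group would weaken the nucleophilic end, and it argued that the aldehyde group would help. It expected the building of a quaternary centre at C8 to cost something, and it assumed that the starting complex would already be stabilised. The forecaster concluded that the two molecules would be only slightly distorted with both contacts still long, so the saddle point should come early.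

Now the calculation, beginning with geometry. The reacting atoms form a ring of five atoms at the saddle point, which has a single imaginary frequency of 441i cm-1. The optimised structure has a C1-C3 distance of 2.09 Å at the transition state. The forecast of 2.22 Å for C1-C3 is 0.13 Å longer than the calculated value and counts as a hit. The other new contact appears with an N6-C8 distance of 2.41 Å. On this second length, the forecast of 2.72 Å for N6-C8 is 0.31 Å longer than the calculated value.

How far the bonds have come needs a convention: the charges are IAO charges and the bond orders are of Wiberg's kind, in the IAO basis, at B3LYP-D3(BJ)/def2-SVP. By that count, C1-C3 stands at 44% of its change in bond order at the transition state, and N6-C8 stands at 24% of its change in bond order. Over both, on average the two forming bonds stand at 34% of their change in bond order. As to the place of the saddle point on the path, the blind forecast that the transition state would be early holds: the saddle point is early.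

The energies remain, and here too a convention comes in front: unless something else is named, an energy here is an electronic energy at ωB97M-V/def2-TZVP on geometries from B3LYP-D3(BJ)/def2-SVP in the gas phase, and a barrier is counted from the complex of the two partners. Split into the shares of the two molecules, the 19.8 kcal/mol of electronic energy to distort partner A, the 11.5 kcal/mol of electronic energy to distort partner B and the electronic interaction energy of -21.5 kcal/mol between them add up to the barrier of 9.8 kcal/mol in electronic energy above the separated molecules at B3LYP-D3(BJ)/def2-SVP in the gas phase. The ring closure ends with a -25.5 kcal/mol reaction energy in electronic energy between the minima at the two ends of the path at ωB97M-V/def2-TZVP//B3LYP-D3(BJ)/def2-SVP in the gas phase. The climb asked about comes out as a 16.9 kcal/mol barrier in electronic energy above the complex of the two partners at ωB97M-V/def2-TZVP//B3LYP-D3(BJ)/def2-SVP in the gas phase. For this height, the blind forecast of 17.0 kcal/mol for the barrier in electronic energy above the complex of the two partners at ωB97M-V/def2-TZVP//B3LYP-D3(BJ)/def2-SVP in the gas phase lies 0.1 kcal/mol over the calculated value and counts as a hit.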